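Which bonds change when this ring gives off carbon dioxide, and how far is the barrier of that step corrected?

Let us take it slowly and start with the groups that sit at the reacting atoms, reading them from the reaction as drawn: `CC(=O)C[CH2:4][c:8]1[n:7][o:2][c:3](=O)[o:5]1>>CC(=O)C[CH2:4][N:7]=[C:8]=[O:5].O=[C:3]=[O:2]`. As drawn, from left to right, this step is a loss of carbon dioxide from a dioxazolone to an isocyanate (the Lossen type).

Look at the ring of the reactant, `CC(=O)C[CH2:4][c:8]1[n:7][o:2][c:3](=O)[o:5]1`. It has five members, and going around it you meet C8, N7, O2, C3 and O5, with O5 joined back to C8. C3 stands between the two ring oxygens, O2 and O5, and it also carries a carbonyl oxygen outside the ring. N7 has no substituent: it is doubly bonded to C8 and singly bonded to O2. C8 bears the side chain through C4. That atom is a methylene carbon, and a second methylene group links it to the carbonyl carbon of a methyl ketone. The ketone keeps all its bonds in this reaction.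

Now take the changes one at a time. Two of the five ring bonds break, N7-O2 and C3-O5, and this splits the ring into two fragments. The third bond that breaks lies outside the ring: C4-C8. One new bond forms, C4-N7, so the side chain changes its point of attachment from carbon to nitrogen. C8-O5 rises to a double bond, and O2-C3 rises to a double bond.

What is new in the isocyanate `CC(=O)C[CH2:4][N:7]=[C:8]=[O:5]` is that C4 bears N7, while C8 bears two double bonds, one to N7 and one to O5. The second product, `O=[C:3]=[O:2]`, holds C3 between O2 and its former carbonyl oxygen.

In this class one molecule passes through the saddle point; level, geometries and harmonic frequencies: B3LYP-D3(BJ)/def2-SVP, gas phase; both barriers count from the reactant at its lowest located minimum. Vibrations keep half a quantum each even at absolute zero: the zero-point energy; its change on the way to the saddle point goes into the barrier. A correction of -3.5 kcal/mol leads from 39.7 kcal/mol in electronic energy to 36.2 kcal/mol with zero-point energy. Four in five of 233 counted reactions of the class show a correction from -3.3 kcal/mol to -3.0 kcal/mol, median -3.2 kcal/mol. What to try on a further reaction of the class: take off 3.2 kcal/mol, allow a margin of 0.2 kcal/mol; at least four cases in five stayed inside that. Here: 36.5 kcal/mol with the median correction, 36.2 kcal/mol by the calculation: 0.3 kcal/mol apart, outside the margin.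

How often such an estimate holds was counted on some computed cases of the class; for further cases it may hold less often.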